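What the forecaster could see was the drawn reaction, `O=[C:7](C[C@@H]1O[CH2:4]1)[NH2:6]>>O=[C:7]1C[C@@H]2O[C@@H:4]21.[NH3:6]`, the list of bonds that change, and the method by which the answer was to be judged. What it could not see was any geometry, any energy or any bond order. The reactant `[NH2:6][C:7](=O)C[C@H]1[CH2:4]O1` carries a primary amide group on a methylene carbon next to a three-membered oxygen ring. In the product `O=[C:7]1C[C@@H]2O[C@H:4]12` the carbonyl carbon C7 is joined to the ring carbon C4, so a four-membered carbon ring shares an edge with the oxygen ring, which stays as drawn. The second product is ammonia, `[NH3:6]`. Four bonds are involved. C7-C4 forms and N6-H4 forms. C4-H4 breaks and N6-C7 breaks. At the transition state the reacting atoms form a ring of four atoms.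

From these structures the forecaster reasoned that all parts of the step are demanding. It thought that H4 would have to leave a carbon with no acidity to speak of, and that N6 should be a poor leaving group until it has taken up that hydrogen. The forecaster judged the fused bicyclic product to be costly to build, and it mistook the epoxide carbon for an unusually poor site for giving up a hydrogen, whereas an epoxide C-H, though a very weak acid, is more acidic than an ordinary alkane or ether C-H. The barrier was therefore expected to stand above what ordinary pericyclic reactions show. The forecaster also argued that the cost of the new ring would appear only on the product side, and that the saddle point should accordingly look like the product and come late on the path. For the hydrogen transfer it pictured an awkward passage across a small cycle, in which C4-H4 would be stretched while still clearly bonded. The amide bond N6-C7 was thought to be strong in the reactant, and the forecaster expected it to be considerably elongated yet still partly present at the saddle point, so that C7 could keep some bonding to nitrogen while it reorganised toward the ketone.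

The geometry comes before the energy. The hydrogen starts on carbon, with C4-H4 measuring 1.10 Å at the reactant end of the path, and the optimised saddle point has C4-H4 measuring 1.83 Å at the transition state. On that distance, the forecast of 1.42 Å for C4-H4 was 0.41 Å too short. The receiving end of the transfer is described by N6-H4 measuring 1.08 Å, to be set beside N6-H4 measuring 1.02 Å at the product end of the path.

The amide bond is the next question. The calculation places N6-C7 measuring 1.36 Å at the reactant end of the path, and at the top of the path it finds N6-C7 measuring 1.54 Å at the transition state. The forecast of 1.92 Å for N6-C7 was 0.38 Å too long. The remaining contact, the ring-closing one, appears as C7-C4 measuring 2.56 Å, against C7-C4 measuring 1.53 Å at the product end of the path.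

Lengths say where the atoms are; how far each bond has changed needs a further convention: bond orders are Wiberg bond orders in the IAO basis and charges are IAO charges, at B3LYP-D3(BJ)/def2-SVP. By that count, C4-H4 has made 89% of its change in bond order at the transition state, and N6-H4 has made 76% of its change in bond order. For the two bonds among the heavy atoms, N6-C7 has made 34% of its change in bond order, and C7-C4 has made 16% of its change in bond order. The sequence is stated directly by the path: along the path C4-H4 and N6-H4 change together, and along the path C4-H4 changes before N6-C7. Likewise, along the path N6-H4 changes before C7-C4. As to the overall form, the path runs in two stages through a single transition state, with no minimum between them. The charge on the carbon that gives up the hydrogen can be followed as well, from a charge of -0.07 e on C4 at the reactant end of the path to a charge of -0.42 e on C4 at the transition state. Averaged over the set, the four forming and breaking bonds have made 54% of their change in bond order on average. Concerning the place of the saddle point on the path, the blind forecast that the transition state would be late does not hold: the saddle point is central.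

Only the energies remain, and their convention is this: barriers are counted from the minimum at the reactant end of the path; unless something else is named they are given in electronic energy, in the gas phase, at ωB97M-V/def2-TZVP//B3LYP-D3(BJ)/def2-SVP. The two ends of the path are separated by a reaction energy of 40.3 kcal/mol in electronic energy between the minima at the two ends of the path at ωB97M-V/def2-TZVP//B3LYP-D3(BJ)/def2-SVP in the gas phase. For the climb itself the computed result is a barrier in electronic energy above the minimum at the reactant end of the path at ωB97M-V/def2-TZVP//B3LYP-D3(BJ)/def2-SVP in the gas phase that comes to 84.1 kcal/mol. Here the blind forecast of 86.0 kcal/mol for the barrier in electronic energy above the minimum at the reactant end of the path at ωB97M-V/def2-TZVP//B3LYP-D3(BJ)/def2-SVP in the gas phase was 1.9 kcal/mol too high, which counts as a hit.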